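What exactly changes in this sulfilimine, atom by atom, and what stands on each side of the arrow?

Let us read the drawing, `CC[S:4]([CH2:8][CH3:1])=[N:7]C(=O)C(F)F>>[CH2:1]=[CH2:8].CC[S:4][NH:7]C(=O)C(F)F`, starting at the sulfur. S4 carries two ethyl groups and a double bond to N7. In one of these ethyl groups, C8 is bonded to S4, and C1 is the methyl end, which bears H1 and two further hydrogens. C8 bears two hydrogens. N7 is also bonded to a carbonyl carbon, and that carbon carries a difluoromethyl group.

As drawn, from left to right, this step is a syn elimination of a sulfilimine over five centres, the nitrogen taking the beta hydrogen, giving an alkene and a sulfenamide.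

On the right of the arrow stand two separate molecules. One is ethene, built from C1 and C8 with four hydrogens. The other is the sulfenamide, in which S4 bears the unlabelled ethyl group and N7, while N7 bears the former H1 and the carbonyl carbon. H1-N7 is the new bond. H1-C1 breaks, and H1 passes from carbon to nitrogen. C8-S4 breaks, and the two-carbon unit leaves the sulfur. C1-C8 rises to a double bond. The sulfur-nitrogen bond, drawn double on the left, is drawn single on the right.

Each reaction energy is taken between the separate, relaxed molecules of the two sides; both levels are run on one set of geometries, from B3LYP-D3(BJ)/def2-SVP; the comparison is of electronic energies in the gas phase.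

The reaction energy of this step is 3.2 kcal/mol at M06-2X/def2-TZVP, 4.0 kcal/mol at ωB97M-V/def2-TZVP; the shift is +0.8 kcal/mol.

Over 95 counted steps of this class, the shift has its median at +1.0 kcal/mol; +0.6 kcal/mol to +1.4 kcal/mol holds eight of ten; this step is among those counted and lies inside that span.

On a further step of the class, its reaction energy at M06-2X/def2-TZVP plus 1.0 kcal/mol stands for the one at ωB97M-V/def2-TZVP; 0.4 kcal/mol is the margin, as far as that span reaches from the median; the margin is on the shift between the two levels alone, not on how accurate either level is.

On this step: 3.2 kcal/mol plus 1.0 kcal/mol gives 4.2 kcal/mol, against 4.0 kcal/mol at ωB97M-V/def2-TZVP; the difference, 0.2 kcal/mol, is inside the margin; without the median shift the two values lie 0.8 kcal/mol apart.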